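Look at the starting molecule `CC(O)(C[CH:1](C)O)[C:8](=O)[OH:6]` with me and read it as drawn. C1 is a carbon that carries a methyl group, a hydroxyl group and the hydrogen H1. One methylene group along the chain you meet a quaternary carbon with its own methyl and hydroxyl groups, and that carbon bears the carboxylic acid, whose carbonyl carbon is C8 and whose hydroxyl oxygen is O6.

What has to happen to reach `CC1(O)C[C:1](C)(O)[C:8]1=O` and water, `[OH2:6]`? Two bonds form and two bonds break. C1-C8 forms, O6-H1 forms, C1-H1 breaks and C8-O6 breaks. C1 is linked to C8 through the methylene carbon and the quaternary carbon, so the new bond closes a ring of four carbons in the product, a cyclobutanone with a hydroxyl group on each side of the carbonyl.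

And at the saddle point? There the reacting atoms C1, C8, O6 and H1 form a ring of four atoms of their own. The saddle point and the minima on both sides of it were optimised at B3LYP-D3(BJ)/def2-SVP; the other levels are single points on those structures.

Now you need a convention for the energies: barriers are counted from the minimum at the reactant end of the path; unless something else is named they are given in electronic energy, in the gas phase, at B3LYP-D3(BJ)/def2-SVP.

Two questions are open. How far does the barrier of this step differ between these levels? And how high is it at each?

Take the shifts to begin with, starting with the level that keeps the same basis set. The calculation finds that, in electronic energy in the gas phase, the change from B3LYP-D3(BJ)/def2-SVP to B3LYP/def2-SVP//B3LYP-D3(BJ)/def2-SVP moves the barrier, counted from the minimum at the reactant end of the path, by 0.8 kcal/mol, which counts as about the same. Then the third level: in electronic energy in the gas phase, the change from B3LYP-D3(BJ)/def2-SVP to ωB97M-V/def2-TZVP//B3LYP-D3(BJ)/def2-SVP moves the barrier, counted from the minimum at the reactant end of the path, by 0.1 kcal/mol, which counts as about the same.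

What are the heights themselves? For this four-atom saddle point, with the saddle point and the minima on both sides kept as optimised at B3LYP-D3(BJ)/def2-SVP, the barrier in electronic energy above the minimum at the reactant end of the path in the gas phase comes to 88.1 kcal/mol at B3LYP-D3(BJ)/def2-SVP, 88.9 kcal/mol at B3LYP/def2-SVP and 88.2 kcal/mol at ωB97M-V/def2-TZVP.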